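Let us start with what stands on the board. The first partner is `O=C1CC[N+:5](=[CH2:2])[N-:8]1`. Its five-membered ring holds two nitrogens side by side and a carbonyl group. N5 carries the formal plus charge and a double bond out to the methylene carbon C2. N8 carries the formal minus charge and stands right next to the carbonyl carbon. The second partner is `CS[C:4]#[CH:6]`. The methylthio group sits on C4, and C6, at the end of the triple bond, carries a hydrogen.

Now the fork. C2 and N8 each need an alkyne carbon, and the alkyne offers two ways to arrange that. On the substituted carbon at carbon path, drawn as `O=C1CC[N+:5](=[CH2:2])[N-:8]1.CS[C:4]#[CH:6]>>CS[C:4]1=[CH:6][N:8]2C(=O)CC[N:5]2[CH2:2]1`, the new bonds are C2-C4 and N8-C6. The sulfur-bearing carbon ends up bonded to the methylene carbon in `CSC1=CN2C(=O)CCN2C1`. On the substituted carbon at nitrogen path, drawn as `O=C1CC[N+:5](=[CH2:2])[N-:8]1.CS[C:4]#[CH:6]>>CS[C:4]1=[CH:6][CH2:2][N:5]2CCC(=O)[N:8]21`, the new bonds are C2-C6 and N8-C4. The sulfur-bearing carbon ends up bonded to N8 in `CS[C:4]1=[CH:6][CH2:2][N:5]2CCC(=O)[N:8]12`. On each path C2-N5 drops to a single bond, and the alkyne carbons stand joined by a double bond in the new ring.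

What would one expect from the drawings alone? The forecaster reasoned that C2 would be the electrophilic site of the ring partner. It reasoned that N8, with its lone pair, would be the nucleophilic site. Sulfur should give lone-pair density into the triple bond, and that should make C6 the nucleophilic end of the alkyne. Positive charge at C4 should find support in the sulfur lone pair beside it. The forecaster expected that C6 would pair with C2 and that C4 would pair with N8. The reversed pairing would bring the wrong polarities together, and sulfur would be unable to support the charge there. The forecaster expected that the substituted carbon at nitrogen path would have the lower barrier.

Energies are given in electronic energy at ωB97M-V/def2-TZVP//B3LYP-D3(BJ)/def2-SVP in the gas phase and a barrier is counted from the separated molecules, unless something else is named. On the two barriers, the blind forecast that the substituted carbon at nitrogen path would have the lower barrier does not hold: the barrier in electronic energy above the separated molecules at ωB97M-V/def2-TZVP//B3LYP-D3(BJ)/def2-SVP in the gas phase on the substituted carbon at carbon path, 6.9 kcal/mol, and that on the substituted carbon at nitrogen path, 7.2 kcal/mol, are about the same. Set side by side, the barrier in electronic energy above the separated molecules at ωB97M-V/def2-TZVP//B3LYP-D3(BJ)/def2-SVP in the gas phase of the substituted carbon at nitrogen path and that of the substituted carbon at carbon path lie 0.3 kcal/mol apart, which counts as about the same, and the substituted carbon at carbon path and the substituted carbon at nitrogen path lie too close to name a winner.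

Let us go inside the two transition states. The bond orders are of Wiberg's kind, in the IAO basis, at B3LYP-D3(BJ)/def2-SVP. We take each forming bond in turn and ask what share of its change it has made. We begin with the substituted carbon at carbon path: C2-C4 stands at 29% of its change in bond order at the transition state of the substituted carbon at carbon path, and N8-C6 stands at 27% of its change in bond order. Read as a pair, at the transition state of the substituted carbon at carbon path, C2-C4 and N8-C6 are about equally far along. Now the other path, with the same question: C2-C6 stands at 36% of its change in bond order at the transition state of the substituted carbon at nitrogen path, and N8-C4 stands at 15% of its change in bond order. Read as a pair again, at the transition state of the substituted carbon at nitrogen path, N8-C4 is less advanced than C2-C6.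

We can write one mean under each column, and the mean share of their change in bond order that the two forming bonds have made at the transition state of the substituted carbon at carbon path, 28%, and that at the transition state of the substituted carbon at nitrogen path, 25%, are about the same. A second measure on the board is the synchronicity, and here the synchronicity at the transition state of the substituted carbon at carbon path, 0.97, is larger than that at the transition state of the substituted carbon at nitrogen path, 0.58. As for where the saddle points sit along the reaction, the transition state is early in both paths.

Next we turn to the two products. Here the reaction energy in electronic energy between the separate, relaxed molecules of the two sides at ωB97M-V/def2-TZVP//B3LYP-D3(BJ)/def2-SVP in the gas phase on the substituted carbon at carbon path, -59.5 kcal/mol, and that on the substituted carbon at nitrogen path, -58.8 kcal/mol, are about the same. Finally, we write a second pair of barriers on the board, and the barrier in electronic energy above the separated molecules at B3LYP-D3(BJ)/def2-SVP in the gas phase on the substituted carbon at nitrogen path, 0.4 kcal/mol, is lower than that on the substituted carbon at carbon path, 3.0 kcal/mol.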